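Start with the bonds, dear colleague, and keep this drawing beside you: `O[C@@H]1c2ccccc2[C:4](=[O:1])[C@@H]1c1ccccc1.[RuH2:6]<-1<-2(<-[C-]#[O+])<-[P](CC[NH:3]1CC[P]2(C)C)(C)C>>O[C@@H]1c2ccccc2[C@H:4]([O-:1])[C@@H]1c1ccccc1.[RuH+:6]<-1<-2(<-[C-]#[O+])<-[P](CC[NH:3]1CC[P]2(C)C)(C)C`. In the drawing C4-H6 forms while Ru6-H6 breaks. The step is the shift of a hydride from a pincer complex of ruthenium to a carbonyl group, as far as the ion pair. The ketone here is an indanone, with C4 as its carbonyl carbon and O1 as its oxygen, and the ring also carries a hydroxyl group and a phenyl group on its saturated carbons. The energies and geometries were produced by a neural network potential named OrbMol v2. At the start Ru6 bears carbon monoxide and an amine pincer with two dimethylphosphino arms. Ru6 also carries a further hydride, which sits untouched in both drawings, and N3 is bonded to Ru6 and bears H3. The end drawing places a negative charge on O1 and a positive charge on Ru6, and C4 now carries the former H6 alongside O1 and its ring carbons.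

Three questions remain open on paper. How do the partners lie before anything moves? At the start the two molecules make up one complex. No bond lengths are given for the start and the end, as too few were checked. What is the hydrogen on its way doing at the top? At the top C4-H6 comes to 1.54 Å, and Ru6-H6 comes to 1.76 Å at the top. Has H3 begun to take part by then? O1···H3 measures 1.92 Å at the top, and N3-H3 is 1.03 Å at the top. For the rest of the frame, at the top O1-C4 measures 1.25 Å, and Ru6-N3 reads 2.19 Å at the top. The angle Ru6-H6-C4 measures 146° at the top, and the angle N3-H3-O1 is 139° at the top. Does H6 part from the metal completely at the finish? The drawing leaves it out, but at the end H6 is still held by Ru6 as well. The step ends at an ion pair, in which O1 is held by H3 on N3.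

Now for the energies. OrbMol v2 was fitted to ωB97M-V/def2-TZVPD; a small network taught at that level on like steps corrected its electronic energies. Here is how to read the figures below. The scale is gas-phase electronic energy, from the starting form. The path from the complex to the ion pair takes a climb of 7.3 kcal/mol to the saddle point. A single arrangement and conformer of the partners was followed, and a lower one is not ruled out. The second minimum sits 2.7 kcal/mol above the first, and that leaves 4.6 kcal/mol for the reverse step. Zero-point energy is missing from the electronic energies, and a hydrogen moves in this step. Just this step of the cycle was calculated.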